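Start with what the drawings show. `C[C:8]#[N+:9][O-:6]` is a short chain: a methyl group on C8, then N9 with the positive charge, then O6 with the negative one. Its partner `CC(=O)[C:1]1=[CH:2]C(=O)C=CC1=O` is a six-membered ring with two ring carbonyl groups. C1 carries an acetyl group and sits next to one ring carbonyl. C2 carries a hydrogen and sits next to the other. In the product `CC(=O)[C@@:1]12[O:6][N:9]=[C:8](C)[C@@H:2]1C(=O)C=CC2=O` two new bonds appear: C8-C2 forms and O6-C1 forms. The triple bond C8-N9 drops to a double bond, and C2-C1 drops to a single bond. At the transition state the reacting atoms make a ring of five.

How high is the climb to that ring, and what does the answer depend on? One convention comes ahead of any value: energies are given in electronic energy at ωB97M-V/def2-TZVP//B3LYP-D3(BJ)/def2-SVP in the gas phase, unless something else is named, and a barrier is counted from the separated molecules. On that footing the saddle point stands at a 3.3 kcal/mol barrier in electronic energy above the separated molecules at ωB97M-V/def2-TZVP//B3LYP-D3(BJ)/def2-SVP in the gas phase.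

What happens when the kind of energy is changed, one correction at a time? In the frequency calculation, going from electronic energy to electronic energy with zero-point energy at B3LYP-D3(BJ)/def2-SVP in the gas phase moves the barrier, counted from the separated molecules, by 1.0 kcal/mol, which counts as about the same. Next, going from electronic energy to enthalpy at B3LYP-D3(BJ)/def2-SVP in the gas phase moves the barrier, counted from the separated molecules, by 0.3 kcal/mol, which counts as about the same. The free energy is another matter: going from electronic energy to free energy (harmonic, 1 atm) at B3LYP-D3(BJ)/def2-SVP in the gas phase raises the barrier, counted from the separated molecules, by 13.7 kcal/mol. With the soft vibrations handled differently, the same saddle point shows a 17.1 kcal/mol barrier in free energy (low modes after Grimme, 1 atm) above the separated molecules at ωB97M-V/def2-TZVP//B3LYP-D3(BJ)/def2-SVP in the gas phase.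

A free energy also needs a reference concentration. The standard state used for dissolved species takes each one at a concentration of one mole per litre, while the usual state for a gas takes each at a pressure of one atmosphere. At that other reference the computed value is a 15.3 kcal/mol barrier in free energy (low modes after Grimme, 1 M) above the separated molecules at ωB97M-V/def2-TZVP//B3LYP-D3(BJ)/def2-SVP in the gas phase.

From where is the count taken? There is a second place to start from. Seen from there, the molecule faces a 13.1 kcal/mol barrier in electronic energy above the complex of the two partners at ωB97M-V/def2-TZVP//B3LYP-D3(BJ)/def2-SVP in the gas phase. In free energy the climb from the same place is a 14.5 kcal/mol barrier in free energy (low modes after Grimme, 1 atm) above the complex of the two partners at ωB97M-V/def2-TZVP//B3LYP-D3(BJ)/def2-SVP in the gas phase. How far apart do the two zeros lie at the level of the geometry? There counted from the complex of the two partners the barrier in electronic energy at B3LYP-D3(BJ)/def2-SVP in the gas phase is 12.3 kcal/mol higher than counted from the separated molecules. Keep basis-set superposition in mind: with a double-zeta basis, partners that sit close use each other's basis functions, so the complex and the saddle point both come out a few kcal/mol too low relative to the separated molecules.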